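Student: What do people mean by "the barrier" of this cycloaddition, when every paper seems to quote another number?

Tutor: Start with the structures. The ylide `C/[CH:2]=[O+:1]\[CH2-:3]` has O1, with a formal positive charge, between two carbons: C2 bears a methyl group and a hydrogen, while C3 is a bare methylene end with the formal negative charge. The alkyne `C[C:8]#[C:7]Br` has bromine on C7 and a methyl group on C8. In the step C2-C8 forms and C3-C7 forms, and the product `C[C@H:2]1[O:1][CH2:3][C:7](Br)=[C:8]1C` is a five-membered ring that holds O1.

A forecaster who saw only these structures expected the ylide to react readily with almost any partner. The forecaster reasoned that bromine and methyl should roughly cancel in their effect on the alkyne. It reasoned that the linear alkyne would have to bend, which should add some cost. For the reaction energy the forecaster argued that the formal charges would be quenched and that two new carbon-carbon bonds should outweigh what is given up.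

Now a convention is needed: what follows is electronic energy at ωB97M-V/def2-TZVP on geometries from B3LYP-D3(BJ)/def2-SVP in the gas phase wherever nothing else is named, with each barrier counted from the separated molecules. On that footing the saddle point has a -0.6 kcal/mol barrier in electronic energy above the separated molecules at ωB97M-V/def2-TZVP//B3LYP-D3(BJ)/def2-SVP in the gas phase. On the height of the climb, the blind forecast of 8.0 kcal/mol for the barrier in electronic energy above the separated molecules at ωB97M-V/def2-TZVP//B3LYP-D3(BJ)/def2-SVP in the gas phase was 8.6 kcal/mol too high. The blind forecast of -70.0 kcal/mol for the reaction energy in electronic energy between the separate, relaxed molecules of the two sides at ωB97M-V/def2-TZVP//B3LYP-D3(BJ)/def2-SVP in the gas phase was 47.9 kcal/mol too high.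

From here the same saddle point is quoted in other kinds of energy. With vibrations included, going from electronic energy to electronic energy with zero-point energy at B3LYP-D3(BJ)/def2-SVP in the gas phase raises the barrier, counted from the separated molecules, by 1.5 kcal/mol. The thermal step leads to a 0.4 kcal/mol barrier in enthalpy above the separated molecules at ωB97M-V/def2-TZVP//B3LYP-D3(BJ)/def2-SVP in the gas phase. Next comes an 11.7 kcal/mol barrier in free energy (harmonic, 1 atm) above the separated molecules at ωB97M-V/def2-TZVP//B3LYP-D3(BJ)/def2-SVP in the gas phase.

The treatment of low modes after Grimme lets each vibration's entropy lie between that of a harmonic oscillator and that of a free rotor, closer to the rotor the softer the vibration, while zero-point energy and enthalpy stay harmonic. Treated this way, the step has a 12.2 kcal/mol barrier in free energy (low modes after Grimme, 1 atm) above the separated molecules at ωB97M-V/def2-TZVP//B3LYP-D3(BJ)/def2-SVP in the gas phase.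

What remains is the standard state. With the harmonic treatment it yields a 9.8 kcal/mol barrier in free energy (harmonic, 1 M) above the separated molecules at ωB97M-V/def2-TZVP//B3LYP-D3(BJ)/def2-SVP in the gas phase, and with the other treatment a 10.3 kcal/mol barrier in free energy (low modes after Grimme, 1 M) above the separated molecules at ωB97M-V/def2-TZVP//B3LYP-D3(BJ)/def2-SVP in the gas phase.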